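Two bonds have to be made in `CS(=O)(=O)[N:5]=[N+:6]=[N-:7].CN(C)/[CH:8]=[CH:3]/C=O>>CN(C)[C@H:8]1[N:5](S(C)(=O)=O)[N:6]=[N:7][C@@H:3]1C=O`: N5-C8 and N7-C3. I see no bond that has to break outright. C8-C3 drops to a single bond. N5-N6 drops to a single bond too. Now I read the product. C8 keeps the dimethylamino group, C3 keeps the aldehyde group and N5 keeps the methanesulfonyl group. The new ring runs C8, N5, N6, N7, C3.

The step drawn here, read from left to right, is a 1,3-dipolar cycloaddition of an azide to an alkene.

I settle the structures next. The saddle point and the minima on both sides were optimised at B3LYP-D3(BJ)/def2-SVP, and every other level here is a single point on those geometries. At the saddle point, the reacting atoms form a ring of five atoms.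

Three questions are open, and I take them in turn. How high is the barrier at the level of the geometry? How far does that number differ at each other level? What does each level give for the reaction energy?

I fix my terms: energies are given in electronic energy at B3LYP-D3(BJ)/def2-SVP in the gas phase and a barrier is counted from the separated molecules, unless something else is named. For the climb to the saddle point, the calculation gives a 4.2 kcal/mol barrier at B3LYP-D3(BJ)/def2-SVP in the gas phase, in electronic energy, above the separated molecules. The closed ring then stands at a -16.2 kcal/mol reaction energy at B3LYP-D3(BJ)/def2-SVP in the gas phase, in electronic energy, between the separate, relaxed molecules of the two sides.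

I start the comparison with PBE0-D3(BJ)/def2-SVP, which keeps the basis set of the geometry level and changes the functional. On the same structures, I get a 5.0 kcal/mol barrier at PBE0-D3(BJ)/def2-SVP//B3LYP-D3(BJ)/def2-SVP in the gas phase, in electronic energy, above the separated molecules. What is the shift? Going from B3LYP-D3(BJ)/def2-SVP to PBE0-D3(BJ)/def2-SVP//B3LYP-D3(BJ)/def2-SVP, in electronic energy in the gas phase, moves the barrier, counted from the separated molecules, by 0.8 kcal/mol: the two values count as about the same. The closed ring comes out at a -23.0 kcal/mol reaction energy at PBE0-D3(BJ)/def2-SVP//B3LYP-D3(BJ)/def2-SVP in the gas phase, in electronic energy, between the separate, relaxed molecules of the two sides.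

Two levels remain, and they share one basis set, a different one from the first pair. I take M06-2X/6-311+G(d,p) now. The saddle point here carries a 9.0 kcal/mol barrier at M06-2X/6-311+G(d,p)//B3LYP-D3(BJ)/def2-SVP in the gas phase, in electronic energy, above the separated molecules. And the shift? Going from B3LYP-D3(BJ)/def2-SVP to M06-2X/6-311+G(d,p)//B3LYP-D3(BJ)/def2-SVP, in electronic energy in the gas phase, raises the barrier, counted from the separated molecules, by 4.8 kcal/mol. For the product side, I write down a -21.5 kcal/mol reaction energy at M06-2X/6-311+G(d,p)//B3LYP-D3(BJ)/def2-SVP in the gas phase, in electronic energy, between the separate, relaxed molecules of the two sides.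

The last single point on the saddle point yields a 9.2 kcal/mol barrier at ωB97X-D/6-311+G(d,p)//B3LYP-D3(BJ)/def2-SVP in the gas phase, in electronic energy, above the separated molecules. I ask for the shift once more. Going from B3LYP-D3(BJ)/def2-SVP to ωB97X-D/6-311+G(d,p)//B3LYP-D3(BJ)/def2-SVP, in electronic energy in the gas phase, raises the barrier, counted from the separated molecules, by 5.0 kcal/mol. The product side closes my list with a -19.6 kcal/mol reaction energy at ωB97X-D/6-311+G(d,p)//B3LYP-D3(BJ)/def2-SVP in the gas phase, in electronic energy, between the separate, relaxed molecules of the two sides.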